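`O=[N+]([O-])[c:4]1[c:3]([O:2][CH2:9][CH:11]=[CH2:12])[cH:5][cH:10][cH:1][cH:13]1`

Let us begin with what all four paths share. They start from one molecule, `O=[N+]([O-])c1c[cH:1][cH:10][cH:5][c:3]1[O:2][CH2:9][CH:11]=[CH2:12]`, a benzene ring that carries an allyl ether oxygen and, on the neighbouring ring carbon, a nitro group. In each path O2-C9 breaks, and the far end of the allyl group, C12, forms a new bond to a ring carbon next to C3. Six of the labelled atoms form a ring at each transition state.

Where is the fork? C3 has two neighbours in the ring. One is C5, which bears a hydrogen; the other is C4, which bears the nitro group. In path 2 and path 1 the bond C5-C12 forms, and you arrive at `[CH2:9]=[CH:11][CH2:12][C@H:5]1[CH:10]=[CH:1]C=C([N+](=O)[O-])[C:3]1=[O:2]` or at `[CH2:9]=[CH:11][CH2:12][C@@H:5]1[CH:10]=[CH:1][CH:13]=[C:4]([N+](=O)[O-])[C:3]1=[O:2]`. These are mirror images, and either path gives both. In path 4 and path 3 the bond C4-C12 forms, and both give `C=CC[C@]1([N+](=O)[O-])C=CC=CC1=O`, with allyl and nitro groups on one carbon. The second difference is the shape of the transition state: boat in path 2 and path 4, chair in path 1 and path 3. Here are the open questions. How far have the two bonds come at each saddle point? How high is each barrier?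

One convention before you follow the bonds: by bond order is meant the Wiberg bond order in the IAO basis, by charge the IAO charge, at B3LYP-D3(BJ)/def2-SVP.

Take path 2. There C5-C12 has made 37% of its change in bond order at the transition state of path 2, while O2-C9 has made 77% of its change in bond order. Which of the two has come further? O2-C9 is further along than C5-C12 at the transition state of path 2.

Now path 4, the other boat. Here C4-C12 has made 36% of its change in bond order at the transition state of path 4, and O2-C9 has made 80% of its change in bond order. Again, O2-C9 is further along than C4-C12 at the transition state of path 4.

Turn to path 1, a chair. You find that C5-C12 has made 39% of its change in bond order at the transition state of path 1 and that O2-C9 has made 72% of its change in bond order. As for the sequence, at the transition state of path 1, O2-C9 is further along than C5-C12.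

Path 3 is the second chair. In it C4-C12 has made 38% of its change in bond order at the transition state of path 3, and O2-C9 has made 74% of its change in bond order. Once again, at the transition state of path 3, O2-C9 is further along than C4-C12.

Where along the way does each saddle point stand? In the calculation, the transition state is central in all four paths.

What about the ring carbon that takes up the allyl end? The saddle point of path 2 shows C5 with a charge of -0.16 e at the transition state of path 2. That of path 4 shows C4 with a charge of -0.02 e at the transition state of path 4. For path 1 you meet C5 with a charge of -0.16 e at the transition state of path 1, and for path 3 C4 with a charge of 0.00 e at the transition state of path 3.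

Now you need energies, and a word on how they are counted: unless something else is named, an energy here is an electronic energy at ωB97M-V/def2-TZVP on geometries from B3LYP-D3(BJ)/def2-SVP in the gas phase, and a barrier is counted from the reactant at its lowest located minimum.

How high are the four barriers? The calculation places them in rising order of the barrier in electronic energy above the reactant at its lowest located minimum at ωB97M-V/def2-TZVP//B3LYP-D3(BJ)/def2-SVP in the gas phase: path 3, 39.0 kcal/mol, and path 1, 39.8 kcal/mol, about the same; path 4, 43.7 kcal/mol, and path 2, 44.0 kcal/mol, about the same. Between the two shapes at C4, the barrier in electronic energy above the reactant at its lowest located minimum at ωB97M-V/def2-TZVP//B3LYP-D3(BJ)/def2-SVP in the gas phase of path 4 lies 4.7 kcal/mol above that of path 3. Set against the boat at C5, the barrier in electronic energy above the reactant at its lowest located minimum at ωB97M-V/def2-TZVP//B3LYP-D3(BJ)/def2-SVP in the gas phase of path 3 lies 5.0 kcal/mol below that of path 2.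

And where do the products lie? The four paths stand in rising order of the reaction energy in electronic energy between the separate, relaxed molecules of the two sides at ωB97M-V/def2-TZVP//B3LYP-D3(BJ)/def2-SVP in the gas phase: path 3, 8.0 kcal/mol, and path 4, 8.0 kcal/mol, about the same; path 1, 11.0 kcal/mol, and path 2, 11.0 kcal/mol, about the same.

That leaves the two chairs side by side: the barrier in electronic energy above the reactant at its lowest located minimum at ωB97M-V/def2-TZVP//B3LYP-D3(BJ)/def2-SVP in the gas phase of path 3 and that of path 1 lie 0.8 kcal/mol apart, which counts as about the same. On the verdict, path 3 and path 1 lie too close to name a winner.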